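The question: in the step `C[C:7](=[O:8])[N:6](C)[Si:3](C)(C)CC#N>>C/[C:7]([O:8][Si:3](C)(C)CC#N)=[N:6]\C`, which bonds change between the labelled atoms, and what barrier does the step have?

In the reactant `C[C:7](=[O:8])[N:6](C)[Si:3](C)(C)CC#N`, N6 bears a methyl group, the carbonyl carbon C7 and the silicon atom Si3, and it carries no hydrogen. C7 bears a methyl group of its own and is double-bonded to O8, and the atoms N6, C7 and O8 make up the amide group of the molecule. Si3 bears two methyl groups and a methylene carbon, and that methylene carbon carries the cyano group. O8 is bonded to C7 alone.

As drawn, from left to right, this step is a 1,3-shift of a silyl group from nitrogen to oxygen.

Four bonds between the labelled atoms change. Si3-N6 breaks, and Si3-O8 forms. N6-C7 rises to a double bond, and C7-O8 drops to a single bond. Si3 has four bonds on each side of the arrow, and its two methyl groups and its methylene carbon stay attached to it. C7 has the same three neighbours on both sides: its methyl carbon, N6 and O8. The bond orders to N6 and O8 are what differ at this atom. The methyl group on N6 stays attached, and no bond to the cyano group is on the list of changes. Neither structure holds a ring, and no atom of either carries a formal charge. New in the product `C/[C:7]([O:8][Si:3](C)(C)CC#N)=[N:6]\C` are O8, which now bears Si3 and C7 through single bonds, and N6, which now bears C7 through a double bond and has its methyl group as its one other neighbour.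

Both barriers count from the reactant at its lowest located minimum, at B3LYP-D3(BJ)/def2-SVP in the gas phase, with geometries and harmonic frequencies of that level; in this class one molecule passes through the saddle point. Zero-point energy is what a molecule's vibrations keep at absolute zero; a barrier takes in its change from starting point to saddle point. In electronic energy 15.6 kcal/mol, with zero-point energy 15.0 kcal/mol: this reaction's correction comes to -0.6 kcal/mol. 104 reactions of the class are counted: their median correction is -0.5 kcal/mol, and four of five run from -0.8 kcal/mol to -0.3 kcal/mol. Among these reactions a correction of -0.5 kcal/mol brought the electronic barrier to the one with zero-point energy, within a margin of 0.3 kcal/mol, in at least four cases in five. What the median correction gives here, 15.1 kcal/mol, misses the computed 15.0 kcal/mol by 0.1 kcal/mol: inside the margin.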